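Which bonds change in the step `C[CH:6]=[C:9]=O.FC(F)(F)C=[C:2]=[O:7]>>C[C@@H:6]1[C:9](=O)[O:7]/[C:2]1=C\C(F)(F)F`, and what do the calculations give for this step and its class?

As drawn, from left to right, this step is a [2+2] cycloaddition of two ketenes to a 4-alkylidene beta-lactone (the diketene type).

C6-C2 and C9-O7 are the new bonds: C6-C2 joins carbon to carbon, C9-O7 joins carbon to oxygen, and each links one ketene to the other. C6-C9 drops to a single bond, and C2-O7 drops to a single bond. Each of these two atom pairs stays linked, and no bond breaks outright as drawn. One reactant is methylketene: C6 carries a methyl group and a hydrogen and is doubly bonded to C9, which has a double bond to its oxygen. The other is trifluoromethylketene: C2 is doubly bonded to O7 and to a carbon bearing a hydrogen and the trifluoromethyl group. The product holds a four-membered ring of three carbons and one oxygen. In it, C6 is a stereocentre with its methyl group and hydrogen, C9 is the carbonyl carbon of the lactone, and O7 is the ring oxygen. C2 bears the alkylidene double bond outside the ring, drawn with a defined geometry.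

Electronic energies in the gas phase are used throughout; the two levels differ in how the energy is computed, not in the structures: the geometries are those of B3LYP-D3(BJ)/def2-SVP; reaction energies are differences between the separate, relaxed molecules of the two sides.

The reaction energy of this step is -27.8 kcal/mol at M06-2X/def2-TZVP, -29.5 kcal/mol at ωB97M-V/def2-TZVP: a shift of -1.7 kcal/mol.

In this class, with 134 steps counted, the shift has a median of -1.9 kcal/mol, eight of ten from -2.5 kcal/mol to -1.3 kcal/mol; this step is not among those counted; it lies inside that span.

For a further step in this class, the reaction energy at ωB97M-V/def2-TZVP is estimated as the one at M06-2X/def2-TZVP less 1.9 kcal/mol, with a margin of 0.6 kcal/mol (how far that span reaches from its median); that margin is on the change of level alone.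

Worked on this step, -27.8 kcal/mol less 1.9 kcal/mol makes -29.7 kcal/mol; the value computed at ωB97M-V/def2-TZVP is -29.5 kcal/mol, 0.2 kcal/mol away, inside the margin.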